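The forecaster saw the two structures, the bonds that change, the level, the medium and the questions asked. No number from the calculation was in view. The reaction as drawn is `C[CH:3]=[N+:9]=[N-:6].COC(OC)[C:5]#[CH:4]>>COC(OC)[C:5]1=[CH:4][C@@H:3](C)[N:9]=[N:6]1`. As drawn, from left to right, this step is a 1,3-dipolar cycloaddition of a diazo compound to an alkyne. Partner A is `C[CH:3]=[N+:9]=[N-:6]`, which bears C3, N6 and N9, and partner B is `[CH:4]#[C:5]C(OC)OC`, which bears C4 and C5. C3 carries a methyl group and stands at one end of the diazo unit. C5 carries a carbon with two methoxy groups, and C4 carries hydrogen. Two bonds form, C3-C4 and N6-C5, and a five-membered ring closes. C3-N9 drops to a single bond, and C4-C5 is drawn triple on the left and double on the right.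

The forecaster reasoned that C3 would be the nucleophilic end of the dipole and that the methyl group would strengthen that character. It argued that the acetal group would be mildly electron-withdrawing through its two oxygens. The forecaster judged the terminal carbon C4 to be the natural partner for C3. It also thought that N6 would be the less nucleophilic terminus and would reach C5 more tentatively. The C3-C4 distance at the transition state should then be clearly shorter than the N6-C5 distance.

On the energy, the forecaster reasoned that two molecules combining would lose translational and rotational freedom and that this loss would raise the free energy barrier. It expected the methyl group to ease the electronic barrier slightly and the acetal group to offer no strong activation. The forecaster reasoned that a strongly exergonic reaction would reach its transition state while both forming bonds were still long; it concluded that the transition state would be early.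

Now the calculation. Unless something else is named, barriers are counted from the separated molecules and given in free energy (harmonic, 1 M), in the gas phase, at ωB97X-D/def2-TZVP//B3LYP-D3(BJ)/def2-SVP. For this step, one set of structures, the saddle point and the minima on both sides as optimised at B3LYP-D3(BJ)/def2-SVP, gives a barrier in free energy (harmonic, 1 M) above the separated molecules in the gas phase of 20.8 kcal/mol at B3LYP-D3(BJ)/def2-SVP, 22.9 kcal/mol at B3LYP-D3(BJ)/def2-TZVP, 23.9 kcal/mol at ωB97M-V/def2-TZVP, 23.8 kcal/mol at ωB97X-D/def2-SVP and 26.1 kcal/mol at ωB97X-D/def2-TZVP. The blind forecast of 25.0 kcal/mol for the barrier in free energy (harmonic, 1 M) above the separated molecules at ωB97X-D/def2-TZVP//B3LYP-D3(BJ)/def2-SVP in the gas phase turned out 1.1 kcal/mol too low, which counts as a hit. The step as a whole comes to a reaction energy of -42.5 kcal/mol in free energy (harmonic, 1 M) between the separate, relaxed molecules of the two sides at ωB97X-D/def2-TZVP//B3LYP-D3(BJ)/def2-SVP in the gas phase. The medium is the next question. Going from the gas phase to a conductor-like polarizable continuum model of acetonitrile at B3LYP-D3(BJ)/def2-SVP, in electronic energy, moves the barrier, counted from the separated molecules, by 0.6 kcal/mol: the two values count as about the same. Going from the gas phase to a conductor-like polarizable continuum model of toluene at B3LYP-D3(BJ)/def2-SVP, in electronic energy, moves the barrier, counted from the separated molecules, by 0.4 kcal/mol: the two values count as about the same.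

The geometry of the saddle point comes next. The optimised structure has C3-C4 at 2.24 Å at the transition state. The forecast of 2.20 Å for C3-C4 turned out 0.04 Å too short, which counts as a hit. For the other new bond it has N6-C5 at 2.37 Å. The forecast of 2.65 Å for N6-C5 turned out 0.28 Å too long. The closed ring has C3-C4 at 1.49 Å at the product end of the path and N6-C5 at 1.43 Å.

How far have the bonds come at the saddle point? In what comes next, charges are IAO charges and bond orders are Wiberg bond orders in the IAO basis, at B3LYP-D3(BJ)/def2-SVP. The two new bonds appear as C3-C4 with a bond order of 0.30 at the transition state and N6-C5 with a bond order of 0.22. Among the bonds already present in the partners, the same structure has C3-N9 with a bond order of 1.31, C4-C5 with a bond order of 2.59 and N9-N6 with a bond order of 2.29. Electron density has also moved between the molecules: partner A has given up 0.12 e of charge at the transition state, and partner B has taken up 0.12 e of charge at the transition state. Along the path the bonds change in one stage, and the calculation assigns the saddle point a synchronicity of 0.82 at the transition state. C3-C4 stands at 29% of its change in bond order at the transition state, and N6-C5 stands at 20% of its change in bond order. On average the two forming bonds stand at 25% of their change in bond order. As to the place of the saddle point on the path, the blind forecast that the transition state would be early holds: the saddle point is early.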